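`CC(=O)/[CH:7]=[CH:9]/[CH:8]=[CH:4]/C.C[N:2]=[O:1]>>CC(=O)[C@H:7]1[CH:9]=[CH:8][C@@H:4](C)[O:1][N:2]1C`

`C/[CH:4]=[CH:8]/[CH:9]=[CH:7]/C=O.C[N:2]=[O:1]>>C[C@H:4]1[CH:8]=[CH:9][C@@H:7](C=O)[N:2](C)[O:1]1`

The pair shown is made of two reactions of a single class: from left to right as drawn, a hetero-Diels-Alder reaction of a diene with a heterodienophile each time.

The heterodienophile on the left-hand side is the same in both reactions: N2 carries a methyl group and is doubly bonded to O1. The diene beside it also has the same chain in both, running C7, C9, C8, C4, with double bonds C7-C9 and C8-C4 and a methyl group on C4. The right-hand side of the acetyl member and of the formyl member is in each case a single molecule, a six-membered ring of C7, C9, C8, C4, O1 and N2. Two bonds stand on the right-hand side that the left-hand side lacks: C7-N2 and C4-O1. C7-C9 drops to a single bond. C8-C4 drops to a single bond. N2-O1 drops to a single bond. C9-C8 rises to a double bond. The one group that is changed stands on C7: an acetyl group in the acetyl member, a formyl group in the formyl member. C7 is an atom whose bonds change. On the left-hand side it is an end carbon of the diene chain, and on the right-hand side it is the ring carbon bonded to N2, with the carbonyl carbon of the group outside the ring.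

The same structures, those optimised at B3LYP-D3(BJ)/def2-SVP, are used at both levels; either member's reaction energy is a difference between the separate, relaxed molecules of the two sides: right-hand side less left-hand side; only the level changes; the reaction energies stay electronic and in the gas phase; lower means more negative or less positive, and a lower member is named only where the two differ by more than 1.0 kcal/mol.

At M06-2X/def2-TZVP the reaction energy of the acetyl member is -32.1 kcal/mol and that of the formyl member -30.7 kcal/mol, so that the acetyl member lies 1.4 kcal/mol lower.

At ωB97M-V/def2-TZVP, -31.2 kcal/mol is computed as the reaction energy of the acetyl member, -30.2 kcal/mol as that of the formyl member; with a difference of 1.0 kcal/mol no lower member is named.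

On paper, the formyl member's reaction forwards and the acetyl member's backwards add up to an exchange, whose energy is the formyl member's reaction energy less the acetyl member's.

Putting ωB97M-V/def2-TZVP in place of M06-2X/def2-TZVP shifts the acetyl member's reaction energy by +0.9 kcal/mol and the formyl member's by +0.5 kcal/mol; with its sign, the difference is +1.4 kcal/mol before and +1.0 kcal/mol after the change, 0.4 kcal/mol apart.

The count for this class covers 527 pairs built from 530 reactions: this change of level shifts a reaction energy by 0.7 kcal/mol and the difference within a pair by 0.2 kcal/mol, median sizes; in eight pairs out of ten the difference changes by at most 0.5 kcal/mol; ranking is possible at M06-2X/def2-TZVP for 373 pairs: at ωB97M-V/def2-TZVP the ranking comes out the same in 354, opposite in none, too close to call in 19; this pair is part of that count.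

Given a further pair from this class, carry the difference at M06-2X/def2-TZVP over unchanged; eight times out of ten the difference at ωB97M-V/def2-TZVP lies within 0.5 kcal/mol of that; the lower member stays the lower in 354 of 373 pairs that can be ranked; one reaction energy alone shifts by 0.7 kcal/mol in the median, at least double the 0.2 kcal/mol of a difference; what is measured is the change of level, not the error of either level.

The rule, applied to this pair, misses by 0.4 kcal/mol, within the 0.5 kcal/mol allowed; and a ranking is possible at M06-2X/def2-TZVP (the acetyl member lower) but not at ωB97M-V/def2-TZVP.

How often such an estimate holds was counted on some computed cases of the class; for further cases it may hold less often.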